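What can be read off the drawings before any number is asked for? The first reactant, `C=[CH:7][CH:6]=O`, carries a formyl carbon C6 bonded to a vinyl carbon C7. The second, `[H]/N=[CH:8]\N`, has a carbon C8 that bears an imine nitrogen, an amino nitrogen and the hydrogen H8; in the other labelling, `[H]/N=[CH:8]\[NH2:3]`, the amino nitrogen is N3.

Which bonds change in each channel? In both, C6-C7 breaks. In channel 2, C8-H8 breaks as well, while H8-C7 forms and C8-C6 forms; the products are `C=[CH2:7]` and `[H]/N=[C:8](\N)[CH:6]=O`. In channel 1, N3-C8 breaks, while C8-C7 forms and N3-C6 forms; the products are `[H]/N=C\C=C` and `NC=O`. In each channel the reacting atoms form a ring of four atoms at the transition state.

What would one guess from the drawings alone? The forecaster reasoned that both four-centred exchanges should be costly. It reasoned that channel 1 would have to cut a carbon-nitrogen bond strengthened by the delocalised nitrogen lone pair, and that four heavy atoms would have to align directional orbitals at once. The forecaster thought that the hydrogen of channel 2 could bridge its two carbons with a spherical orbital. It reasoned that this hydrogen should be hydride-like and suit the vinyl carbon, and that the formyl carbon should suit the amidine carbon; this pairing is probably mistaken, since a hydride would suit the formyl carbon rather than C7, and the formyl and amidine carbons are both electrophilic. The forecaster expected that channel 2 would win by a clear margin.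

A barrier means nothing until its convention is fixed: barriers are counted from the separate reactants, each as the data set optimised it on its own; unless something else is named they are given in electronic energy, in the gas phase, at B3LYP-D3/TZVP. The energies are the RGD1 data set's own, at B3LYP-D3/TZVP; the set assigned each saddle point to its reaction with a trained classifier and reports no path followed from any of them at a DFT level; bond orders and charges are ours, at B3LYP-D3(BJ)/def2-SVP on the data set's geometries. On which barrier lies where: the blind forecast that channel 2 would have the lower barrier does not hold: the barrier in electronic energy at B3LYP-D3/TZVP in the gas phase (above the separate reactants, each as the data set optimised it on its own) on channel 2, 75.5 kcal/mol, is higher than that on channel 1, 73.3 kcal/mol. As for the size of the gap, the blind forecast of 8.0 kcal/mol for the gap by which channel 2 would lie below the other, both barriers taken in electronic energy at B3LYP-D3/TZVP in the gas phase (above the separate reactants, each as the data set optimised it on its own), came out 10.2 kcal/mol too large.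

How much separates the two saddle points? In the calculation, the barrier in electronic energy at B3LYP-D3/TZVP in the gas phase (above the separate reactants, each as the data set optimised it on its own) of channel 2 lies 2.2 kcal/mol above that of channel 1. Is that enough for a ranking? Here channel 1 and channel 2 lie too close to name a winner.

What do the two product sides say? The computed values show that the reaction energy in electronic energy at B3LYP-D3/TZVP in the gas phase (between the molecules of the two sides, each as the data set optimised it on its own) on channel 2, -0.5 kcal/mol, is higher than that on channel 1, -9.1 kcal/mol.

What sets the transition states apart? One definition has to come in here: the bond orders are of Wiberg's kind, in the IAO basis and the charges are IAO charges, at B3LYP-D3(BJ)/def2-SVP on the data set's geometries. On position, the transition state is central in both channels. For channel 2, how far has each bond changed? At that saddle point C8-H8 stands at 77% of its change in bond order at the transition state of channel 2, and H8-C7 stands at 34% of its change in bond order. For the carbon-carbon pair, C8-C6 stands at 49% of its change in bond order, and C6-C7 stands at 42% of its change in bond order. Set side by side, C8-H8 is further along than H8-C7 at the transition state of channel 2, and C8-H8 is further along than C6-C7 at the transition state of channel 2.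

And channel 1? There N3-C6 stands at 60% of its change in bond order at the transition state of channel 1, and C6-C7 stands at 60% of its change in bond order. The other two bonds complete the ring: C8-C7 stands at 54% of its change in bond order, and N3-C8 stands at 35% of its change in bond order. On the amidine bond, at the transition state of channel 1, C6-C7 is further along than N3-C8, and at the transition state of channel 1, N3-C8 is less advanced than C8-C7.

Where does the charge sit on the atoms common to both channels? Channel 2 shows -0.23 e on C7 at the transition state of channel 2 and 0.17 e on C6. Channel 1 shows -0.23 e on C7 at the transition state of channel 1 and 0.28 e on C6.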